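Look at the two molecules with me. The forecaster thought at once of a double transfer of hydrogen, in which two neighbouring carbons of one molecule would hand one hydrogen each to the double bond of the other.

What do the drawings show? Partner A is `[H]/N=N/[CH2:8][CH3:4]`, which bears H4, C4, H8 and C8, and partner B is `[CH2:3]=[C:7](C)C`, which bears C3 and C7. The whole change is `C[C:7](C)=[CH2:3].[H]/N=N/[CH2:8][CH3:4]>>[H]/N=N/[CH:8]=[CH2:4].C[CH:7](C)[CH3:3]`. Two bonds to hydrogen break, H8-C8 and H4-C4. Two bonds to hydrogen form, C7-H8 and C3-H4. C8-C4 rises to a double bond, and C7-C3 drops to a single bond. The reacting atoms at the transition state form a ring of six atoms.

How did the reasoning go on from there? The forecaster reasoned that two strong bonds from carbon to hydrogen would have to be stretched before anything came back from the new bonds. It reasoned that the diazene group on C8 would help only a little by conjugating with the emerging double bond. The forecaster judged that the same kinds of bond would stand on both sides, so the two sides should lie close in energy. From this balance it expected a costly climb and a saddle point that would be central. For H4 the forecaster pictured a hydrogen roughly midway between its two carbons, and it expected that hydrogen to stay a shade closer to C4 than to C3.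

Now to the calculation, and to geometry at the start. Where does H4 sit at the saddle point? Take its tie to the carbon it leaves: the optimised structure has H4-C4 measuring 1.29 Å at the transition state, against H4-C4 measuring 1.10 Å at the reactant end of the path. On this breaking bond, the blind forecast of 1.38 Å for H4-C4 at the transition state came out 0.09 Å too long, which counts as a hit. On the other side of the same hydrogen you find C3-H4 measuring 1.47 Å. The forecast of 1.45 Å for C3-H4 came out 0.02 Å too short, which counts as a hit.

And the other hydrogen? For H8 the computed structure shows H8-C8 measuring 1.46 Å and C7-H8 measuring 1.29 Å. The motion across the saddle point has a single imaginary frequency of 1343i cm-1.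

How high is the climb? A word on conventions before you hear it: barriers are counted from the separated molecules; unless something else is named they are given in electronic energy, in the gas phase, at M06-2X/def2-TZVP//B3LYP-D3(BJ)/def2-SVP. The two molecules meet a barrier of 50.1 kcal/mol in electronic energy above the separated molecules at M06-2X/def2-TZVP//B3LYP-D3(BJ)/def2-SVP in the gas phase. As to that height, the blind forecast of 48.0 kcal/mol for the barrier in electronic energy above the separated molecules at M06-2X/def2-TZVP//B3LYP-D3(BJ)/def2-SVP in the gas phase came out 2.1 kcal/mol too low. For the two sides of the equation the calculation finds a reaction energy of 1.0 kcal/mol in electronic energy between the separate, relaxed molecules of the two sides at M06-2X/def2-TZVP//B3LYP-D3(BJ)/def2-SVP in the gas phase.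

How far have the bonds come at the top? You need one definition here: by bond order is meant the Wiberg bond order in the IAO basis, by charge the IAO charge, at B3LYP-D3(BJ)/def2-SVP. For the pair around H8, H8-C8 stands at 60% of its change in bond order at the transition state, and C7-H8 stands at 57% of its change in bond order. For the pair around H4, H4-C4 stands at 41% of its change in bond order, and C3-H4 stands at 41% of its change in bond order. Over all four, on average the four forming and breaking bonds stand at 50% of their change in bond order. Where on the path does that place the transition state? The blind forecast that the transition state would be central holds: the saddle point is central.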